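The bonds to be made and broken in `C[C:3](=O)[O:5]/[C:4](C)=[N:7]/c1cccc(Cl)c1>>C[C:3](=O)[N:7](c1cccc(Cl)c1)[C:4](C)=[O:5]` are N7-C3, the new one, and O5-C3, the one lost. The step drawn here, read from left to right, is a Mumm rearrangement. The reactant is `C[C:3](=O)[O:5]/[C:4](C)=[N:7]/c1cccc(Cl)c1`, in which O5 bridges two carbon atoms and bears nothing else. C3 carries a methyl group and a doubly bonded oxygen atom, and its remaining single bond runs to O5. C4 carries a second methyl group, a single bond to O5 and a double bond to N7. Besides that double bond, N7 carries a phenyl ring with a chlorine atom in the meta position, and it has no bond to C3 in the reactant. The product is `C[C:3](=O)[N:7]([C:4](C)=[O:5])c1cccc(Cl)c1`. Its N7 bears three carbon atoms: C3, C4 and the ring carbon of the chlorophenyl group. C4-O5 rises to a double bond, and C4-N7 drops to a single bond.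

B3LYP-D3(BJ)/def2-SVP, gas phase, for energies, geometries and harmonic frequencies alike; in this class one molecule passes through the saddle point, and both barriers count from the reactant at its lowest located minimum. At absolute zero the vibrations still hold energy, the zero-point energy; its change up to the saddle point corrects the electronic barrier. In electronic energy the barrier is 17.7 kcal/mol, with zero-point energy 17.0 kcal/mol: this step's correction comes to -0.7 kcal/mol. 155 steps counted for the class: a median correction of -0.8 kcal/mol, four in five between -1.1 kcal/mol and -0.6 kcal/mol; this step's correction lies inside that range. To estimate a further step of this class, take 0.8 kcal/mol off its electronic barrier and expect to be within 0.3 kcal/mol, as for at least four in five counted steps. Applied here the rule yields 16.9 kcal/mol, the calculation 17.0 kcal/mol; that leaves 0.1 kcal/mol, which is inside the margin.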